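The first thought on seeing `CC[C:2](=O)[N:8](C)/[CH:6]=[N:5]/c1ccoc1>>CC[C:2](=O)[N:5](c1ccoc1)/[CH:6]=[N:8]/C` is of a single carbon moving between two nitrogens. The step drawn here, read from left to right, is a 1,3-shift of an acyl group between the two nitrogens of an amidine. In the reactant the carbonyl carbon C2 of the propanoyl group is bonded to N8, which also carries a methyl group and is joined by a single bond to C6. C6 bears one hydrogen and is joined by a double bond to N5, and N5 carries the furan ring. The furan ring is a ring of five atoms, one of them oxygen, and it stays intact across the step. In the product C2 sits on N5, while the methyl group stays on N8. One bond forms and one breaks, both at C2: C2-N5 forms and C2-N8 breaks. Within the amidine unit, as drawn, N8-C6 rises to a double bond and C6-N5 drops to a single bond.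

The forecaster pictured a cyclic geometry with C2, N8, C6 and N5 all bonded at once. It expected C2 to turn pyramidal in that geometry. It expected the carbonyl oxygen to carry extra negative charge. The forecaster reasoned that such a cyclic arrangement would be costly. It argued that the amide stabilisation of the reactant would have to be given up as C2 pyramidalised. The barrier was thought to lie above a simple rotation and below a bond homolysis. The forecaster reasoned that the furyl ring would draw electron density away from N5. It expected N5 to be a weaker nucleophile than a plain alkyl imine nitrogen would be. That weakness should slow the forming bond. The forecaster argued that the same ring would compete with the carbonyl for the nitrogen lone pair in the product. The forecaster expected a product amide less stabilised than the reactant amide. The forecaster concluded that the transition state would be central. It expected both partial bonds to be long, with the forming C2-N5 a little longer than the breaking C2-N8.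

For what the calculation contributes from here on, energies are given in electronic energy at ωB97M-V/def2-TZVP//B3LYP-D3(BJ)/def2-SVP in the gas phase and a barrier is counted from the reactant at its lowest located minimum, unless something else is named. The surrounding medium is a question to settle before the height itself. At B3LYP-D3(BJ)/def2-SVP, in electronic energy, the SMD (solvation model based on density) continuum model of acetonitrile in place of the gas phase lowers the barrier, counted from the reactant at its lowest located minimum, by 1.4 kcal/mol. Alongside it, at B3LYP-D3(BJ)/def2-SVP, in electronic energy, the SMD (solvation model based on density) continuum model of toluene in place of the gas phase lowers the barrier, counted from the reactant at its lowest located minimum, by 1.1 kcal/mol. For the height of the saddle point itself, the barrier in electronic energy above the reactant at its lowest located minimum in the gas phase, always with the saddle point and the minima on both sides as optimised at B3LYP-D3(BJ)/def2-SVP, comes to 40.8 kcal/mol at B3LYP-D3(BJ)/def2-SVP, 44.0 kcal/mol at M06-2X/6-31G(d), 39.0 kcal/mol at PBE0-D3(BJ)/def2-TZVP, 40.7 kcal/mol at ωB97X-D/6-311+G(d,p) and 41.0 kcal/mol at ωB97M-V/def2-TZVP. The blind forecast of 32.0 kcal/mol for the barrier in electronic energy above the reactant at its lowest located minimum at ωB97M-V/def2-TZVP//B3LYP-D3(BJ)/def2-SVP in the gas phase turned out 9.0 kcal/mol too low.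

The geometry of the saddle point is the next matter, and the bond that breaks is the place to begin. In the optimised structures the path takes that bond from C2-N8 at 1.41 Å at the reactant end of the path to C2-N8 at 1.80 Å at the transition state. For this bond, the forecast of 1.85 Å for C2-N8 turned out 0.05 Å too long, which counts as a hit. The bond that forms is best read from the other side of the path. Here the computed structures carry C2-N5 at 1.42 Å at the product end of the path and C2-N5 at 1.75 Å at the transition state. The forecast of 1.95 Å for C2-N5 turned out 0.20 Å too long. Side by side at the saddle point, C2-N5 at the transition state, 1.75 Å, is shorter than C2-N8, 1.80 Å.

A further measure of the same structure lies in its electrons. Here bond orders are Wiberg bond orders in the IAO basis and charges are IAO charges, at B3LYP-D3(BJ)/def2-SVP. The two bonds at the migrating carbon show C2-N5 with a bond order of 0.56 at the transition state and C2-N8 with a bond order of 0.51. In the amidine unit the same structure has N8-C6 with a bond order of 1.51 and C6-N5 with a bond order of 1.38.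

The charges can be read atom by atom, from the start of the path to the saddle point. The furyl-bearing nitrogen has a charge of -0.32 e on N5 at the reactant end of the path and a charge of -0.22 e on N5 at the transition state. The methyl-bearing nitrogen has a charge of -0.15 e on N8 at the reactant end of the path and a charge of -0.24 e on N8 at the transition state. The migrating carbon has a charge of 0.42 e on C2 at the reactant end of the path and a charge of 0.45 e on C2 at the transition state.

How far each bond has travelled is the remaining question. C2-N5 stands at 52% of its change in bond order, and C2-N8 stands at 54% of its change in bond order. At the transition state, C2-N8 and C2-N5 are about equally far along. The blind forecast that the transition state would be central holds: the saddle point is central.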